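`C[B:9](C)[CH2:8][C:7](c1c(F)c(F)c(F)c(F)c1F)=[O:6]`

You have a bond to make, B9-O6, and a bond to break, B9-C8, and here is the reaction that asks for them: `C[B:9](C)[CH2:8][C:7](c1c(F)c(F)c(F)c(F)c1F)=[O:6]>>C[B:9](C)[O:6][C:7](c1c(F)c(F)c(F)c(F)c1F)=[CH2:8]`. As drawn, from left to right, this step is a 1,3-shift of boron from carbon to oxygen in an alpha-boryl ketone.

What does the reactant hold? Start at boron. B9 bears two methyl groups and, as its third substituent, the methylene carbon C8; it has three bonds, all to carbon, and the drawing gives it no formal charge. C8 bears two hydrogens and joins B9 to C7. C7 is the carbonyl carbon: it has a double bond to O6, a single bond to C8, and as its third substituent a pentafluorophenyl ring, a six-membered carbon ring with fluorine on all five free positions. O6 is bonded to C7 alone.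

Which atoms take part in the change? Four of them: B9, C8, C7 and O6. The two methyl groups stay on boron, and the fluorinated ring stays on C7. No atom enters or leaves, and reactant and product share one formula.

What happens to the bonds? B9-C8 breaks and B9-O6 forms. The other two bonds on the list change their order: C8-C7 rises to a double bond, and C7-O6 drops to a single bond.

And what is new in the product? C8 is now a terminal methylene end, double-bonded to C7. O6 now bridges C7 and boron, and B9 bears O6 and its two methyl groups.

Both barriers are electronic energies in the gas phase, counted from the reactant at its lowest located minimum, on geometries from B3LYP-D3(BJ)/def2-SVP. At B3LYP-D3(BJ)/def2-SVP this step's barrier is 12.2 kcal/mol, at ωB97M-V/def2-TZVP 11.5 kcal/mol: a move by -0.7 kcal/mol. The class's own record, 50 steps computed alike: a median move of -1.9 kcal/mol, eight of ten from -2.9 kcal/mol to -0.8 kcal/mol: this step lies over the upper end of that span. Add the class's median to a barrier at B3LYP-D3(BJ)/def2-SVP: in eight of ten or more of these steps the sum lay within 1.1 kcal/mol of the barrier at ωB97M-V/def2-TZVP; on a next step of the class allow for as much. For this step the sum did not come within the allowance: 10.3 kcal/mol, 1.2 kcal/mol from its barrier at ωB97M-V/def2-TZVP; without the median added the miss is 0.7 kcal/mol; this step is itself among the 50 steps counted.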